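`C[C:4]#[N+:6][O-:5].CCS(=O)(=O)[C:2]#[N:7]`

What does one methyl group on C4 do to this ring closure? Start with the methyl member as drawn: `C[C:4]#[N+:6][O-:5].CCS(=O)(=O)[C:2]#[N:7]>>CCS(=O)(=O)[c:2]1[o:5][n:6][c:4](C)[n:7]1`. The hydrogen member has the same partner and a hydrogen on C4: `[CH:4]#[N+:6][O-:5].CCS(=O)(=O)[C:2]#[N:7]>>CCS(=O)(=O)[c:2]1[o:5][n:6][cH:4][n:7]1`.

Read the labels with me. In `C[C:4]#[N+:6][O-:5]` the chain runs C4, N6, O5, with a formal plus charge on N6 and a formal minus charge on O5. In `CCS(=O)(=O)[C:2]#[N:7]` C2 carries the sulfonyl group and is triply bonded to N7. Two bonds form, C4-N7 and O5-C2, and a five-membered ring closes, holding C2, O5, N6, C4 and N7. Where is the change? On C4 itself, an atom that gains a bond in this step. The group sits directly on a reacting atom.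

What do you want to know? What happens to the barrier? Does the group touch C4-N7 alone, or O5-C2 as well? Do the two new bonds come along as evenly in one member as in the other? And where does each step end?

Take the barrier, with one convention for everything that comes: unless something else is named, an energy here is an electronic energy at ωB97M-V/def2-TZVP on geometries from B3LYP-D3(BJ)/def2-SVP in the gas phase, and a barrier is counted from the separated molecules. From the hydrogen member to the methyl member the barrier in electronic energy above the separated molecules at ωB97M-V/def2-TZVP//B3LYP-D3(BJ)/def2-SVP in the gas phase goes down by 3.9 kcal/mol, from 12.1 kcal/mol to 8.2 kcal/mol.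

Now look at each transition state in turn. To follow the bonds you need a second convention: bond orders are Wiberg bond orders in the IAO basis, at B3LYP-D3(BJ)/def2-SVP. The methyl group stands on C4, an end of C4-N7. Ask about that bond, then about O5-C2, the other new bond. How do these two stand in the methyl member? C4-N7 and O5-C2 are about equally far along at the transition state of the methyl member. Now set the hydrogen member beside it, bond by bond. The two members are about the same in the mean share of their change in bond order that the two forming bonds have made, the share of its change in bond order that C4-N7 has made and the share of its change in bond order that O5-C2 has made, all at the transition state.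

Where on the path do these saddle points lie? The transition state is early in both members. And how evenly do the bond changes run in each member? The synchronicity at the transition state of the methyl member, 0.92, is larger than that at the transition state of the hydrogen member, 0.82.

Now the end of the step, the finished ring. The reaction energy in electronic energy between the separate, relaxed molecules of the two sides at ωB97M-V/def2-TZVP//B3LYP-D3(BJ)/def2-SVP in the gas phase for the hydrogen member, -61.2 kcal/mol, is higher than that for the methyl member, -62.5 kcal/mol.

Last, set a second pair of barriers beside the first: the barrier in electronic energy above the separated molecules at B3LYP-D3(BJ)/def2-SVP in the gas phase for the hydrogen member, 7.5 kcal/mol, is higher than that for the methyl member, 4.1 kcal/mol.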